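`Br[C:4]([CH:2]=[CH2:9])=[CH2:5].FC(F)(F)[CH:7]=[O:6]`

I start with what is drawn. The diene is `[CH2:9]=[CH:2][C:4](=[CH2:5])Br`, with bromine on C4, and its two ends are C5 and C9. The partner is an aldehyde, with C7 as the carbonyl carbon and O6 as its oxygen. In one member the aldehyde is `[O:6]=[CH:7]C(F)(F)F`, with a trifluoromethyl group on C7. In the other it is `[O:6]=[CH:7]C1CC1`, with a cyclopropyl group on C7. Two bonds form: C9-C7 and C5-O6. C2-C4 rises to a double bond. C9-C2, C4-C5 and C7-O6 each drop to a single bond. The ring that closes has six atoms. The group that varies stands directly on C7, an atom that gains a bond.

From the structures one would expect a plain carbonyl to be a reluctant partner. The forecaster reasoned that the trifluoromethyl group would lower the carbonyl's empty orbital and make C7 more electrophilic toward C9. The forecaster argued that the cyclopropyl group would do the opposite by pushing electron density toward the carbon-oxygen double bond. The forecaster expected the trifluoromethyl member to have the lower barrier. The forecaster guessed a figure for the gap as well.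

Energies are given in electronic energy at ωB97M-V/def2-TZVP//B3LYP-D3(BJ)/def2-SVP in the gas phase, unless something else is named, and a barrier is counted from the separated molecules. The blind forecast that the trifluoromethyl member would have the lower barrier holds: the barrier in electronic energy above the separated molecules at ωB97M-V/def2-TZVP//B3LYP-D3(BJ)/def2-SVP in the gas phase for the cyclopropyl member, 30.8 kcal/mol, is higher than that for the trifluoromethyl member, 19.8 kcal/mol. On the size of the gap, the blind forecast of 8.0 kcal/mol for the gap by which the trifluoromethyl member would lie below the other, both barriers taken in electronic energy above the separated molecules at ωB97M-V/def2-TZVP//B3LYP-D3(BJ)/def2-SVP in the gas phase, came out 3.0 kcal/mol too small. The barrier in electronic energy above the separated molecules at ωB97M-V/def2-TZVP//B3LYP-D3(BJ)/def2-SVP in the gas phase of the trifluoromethyl member lies 11.0 kcal/mol below that of the cyclopropyl member. I check a second pair of barriers. The barrier in electronic energy above the separated molecules at B3LYP-D3(BJ)/def2-SVP in the gas phase for the cyclopropyl member, 26.0 kcal/mol, is higher than that for the trifluoromethyl member, 13.5 kcal/mol.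

Now I look at each transition state. In both members the reacting atoms form a ring of six atoms, and the shape is exo. Bond orders are Wiberg bond orders in the IAO basis and charges are IAO charges, at B3LYP-D3(BJ)/def2-SVP. The group stands on C7. The bond to ask about now is C9-C7. In the calculation, the two members are about the same in the C9-C7 distance, the charge on C9, the charge on C5 and the charge on O6, all at the transition state. Next I read the charge on C7 itself. The charge on C7 at the transition state of the cyclopropyl member, 0.16 e, is more positive than that at the transition state of the trifluoromethyl member, 0.11 e. Then I turn to the other new bond, C5-O6. The computed structures have it this way: C5-O6 at the transition state of the cyclopropyl member, 1.97 Å, is shorter than that bond at the transition state of the trifluoromethyl member, 2.07 Å. How evenly do the two new bonds come along in the cyclopropyl member? At the transition state of the cyclopropyl member, C9-C7 and C5-O6 are about equally far along. Now I place each transition state on its path. The transition state of the cyclopropyl member is central, and the transition state of the trifluoromethyl member is early. Where does the step end? The reaction energy in electronic energy between the separate, relaxed molecules of the two sides at ωB97M-V/def2-TZVP//B3LYP-D3(BJ)/def2-SVP in the gas phase for the trifluoromethyl member, -36.5 kcal/mol, is lower than that for the cyclopropyl member, -25.5 kcal/mol.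

Does the C5-O6 distance at the transition state go along with the barrier here?

In this pair the lower barrier in electronic energy above the separated molecules at ωB97M-V/def2-TZVP//B3LYP-D3(BJ)/def2-SVP in the gas phase goes with the longer C5-O6 distance at the transition state.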